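Which bonds does the step as drawn, `[C:1]1(=[CH2:2])C[C@@]2(OC1=O)C(C)(C)[C@@H]1C[C@H]2CC1.C1CCCC[CH:7]1>>C1CC[CH:7]([CH2:2][C:1]2C(O[C@@]3(C2)[C@H]2C[C@H](CC2)C3(C)C)=O)CC1`, demand? One bond has to be made, C2-C7, and none has to be broken. C2-C1 is a double bond in the substrate and turns into a single bond in the product. The drawing shows an attack of a carbon radical on the unsubstituted end of an alkene that bears a carbonyl group.

What sits on the reacting atoms? The substrate holds a ring of five atoms with the ester group in it. C1 is a member of that ring and is bonded to the carbonyl carbon. C2 is the methylene carbon, bonded to C1 and two hydrogens. C7 is the ring carbon of the cyclohexyl radical that bears the unpaired electron, and in the product that electron is drawn on C1.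

None of this tells us what the transition state looks like, so the geometry has to be known. How far apart do C2 and C7 stand there? The computed saddle point shows C2-C7 of length 2.35 Å in the transition state, to be set beside C2-C7 at 1.55 Å in the path's last minimum. And what of the double bond? Across the three structures the computation returns C2-C1 measuring 1.32 Å at the reactant end, C2-C1 measuring 1.35 Å in the transition structure and C2-C1 measuring 1.48 Å in the path's last minimum.

That leaves two questions: how much energy must be paid, and what comes back? For what comes now, counting starts at the two partners' complex, with gas-phase electronic energy. The neural network potential OrbMol v2 produced both geometries and energies. The step faces a barrier that comes to 3.1 kcal/mol. For the whole step the calculation gives a reaction energy of -28.8 kcal/mol between the path's two minima. Only one starting conformer and arrangement of the partners was followed. The potential was trained to match ωB97M-V/def2-TZVPD.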